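Look at what hangs on the reacting atoms in `C[C:5](=O)[O:3]/[CH:7]=[N:9]/c1cccc(C#N)c1>>C[C:5](=O)[N:9](c1cccc(C#N)c1)[CH:7]=[O:3]`. C5 is the carbonyl carbon of an acetyl group and is bonded to O3. O3 is bonded to C7, which carries one hydrogen and a double bond to N9. N9 carries the aryl ring, and a cyano group stands meta on that ring. On the right, N9 holds the acetyl group, the aryl ring and C7, and C7 is a formyl carbon with O3 as its oxygen. So N9-C5 forms and O3-C5 breaks, while C7-O3 rises to a double bond and C7-N9 drops to a single bond.

As drawn, from left to right, this step is a Mumm rearrangement.

The forecaster pictured N9, C7, O3 and C5 all engaged at once in one cyclic arrangement. It reasoned that C5 would have to accept the nitrogen while still bound to O3. The forecaster judged that this tight ring would cost energy. The cyano group was expected to make N9 a somewhat poorer nucleophile and nudge the barrier up a little. The forecaster argued that the nitrogen lone pair would spread into two carbonyl groups in the product. It expected the new carbon-oxygen double bond to be stronger than the carbon-nitrogen double bond it replaces. The lost conjugation between nitrogen and the aryl ring was expected to temper that gain. The forecaster concluded that the step should run clearly downhill.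

Barriers are counted from the reactant at its lowest located minimum; unless something else is named they are given in electronic energy, in the gas phase, at ωB97M-V/def2-TZVP//B3LYP-D3(BJ)/def2-SVP. The calculation gives a 21.2 kcal/mol barrier in electronic energy above the reactant at its lowest located minimum at ωB97M-V/def2-TZVP//B3LYP-D3(BJ)/def2-SVP in the gas phase. As to the climb, the blind forecast of 29.0 kcal/mol for the barrier in electronic energy above the reactant at its lowest located minimum at ωB97M-V/def2-TZVP//B3LYP-D3(BJ)/def2-SVP in the gas phase was 7.8 kcal/mol too high.

Zero-point energy comes in next, with a 20.5 kcal/mol barrier in electronic energy with zero-point energy above the reactant at its lowest located minimum at ωB97M-V/def2-TZVP//B3LYP-D3(BJ)/def2-SVP in the gas phase. The enthalpy figure is a 20.2 kcal/mol barrier in enthalpy above the reactant at its lowest located minimum at ωB97M-V/def2-TZVP//B3LYP-D3(BJ)/def2-SVP in the gas phase. The activation term that governs the rate of a step is the gap between the saddle point and the reactant once thermal and entropy terms are counted in. The harmonic treatment gives a 21.5 kcal/mol barrier in free energy (harmonic, 1 atm) above the reactant at its lowest located minimum at ωB97M-V/def2-TZVP//B3LYP-D3(BJ)/def2-SVP in the gas phase. The molar standard state stands at a 21.5 kcal/mol barrier in free energy (harmonic, 1 M) above the reactant at its lowest located minimum at ωB97M-V/def2-TZVP//B3LYP-D3(BJ)/def2-SVP in the gas phase. Low modes after Grimme bring a 21.2 kcal/mol barrier in free energy (low modes after Grimme, 1 atm) above the reactant at its lowest located minimum at ωB97M-V/def2-TZVP//B3LYP-D3(BJ)/def2-SVP in the gas phase. With the molar standard state, that treatment leaves a 21.2 kcal/mol barrier in free energy (low modes after Grimme, 1 M) above the reactant at its lowest located minimum at ωB97M-V/def2-TZVP//B3LYP-D3(BJ)/def2-SVP in the gas phase.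

Now the methods, side by side. With the saddle point and the minima on both sides kept as optimised at B3LYP-D3(BJ)/def2-SVP, the barrier in electronic energy above the reactant at its lowest located minimum in the gas phase comes to 18.7 kcal/mol at B3LYP-D3(BJ)/def2-SVP, 18.6 kcal/mol at B3LYP-D3(BJ)/6-31G(d), 19.0 kcal/mol at PBE0-D3(BJ)/def2-SVP, 21.5 kcal/mol at ωB97X-D/def2-SVP and 21.2 kcal/mol at ωB97M-V/def2-TZVP. Taken one at a time, in electronic energy in the gas phase, the change from B3LYP-D3(BJ)/def2-SVP to B3LYP-D3(BJ)/6-31G(d)//B3LYP-D3(BJ)/def2-SVP moves the barrier, counted from the reactant at its lowest located minimum, by 0.1 kcal/mol, which counts as about the same. Next, in electronic energy in the gas phase, the change from B3LYP-D3(BJ)/def2-SVP to PBE0-D3(BJ)/def2-SVP//B3LYP-D3(BJ)/def2-SVP moves the barrier, counted from the reactant at its lowest located minimum, by 0.3 kcal/mol, which counts as about the same. And in electronic energy in the gas phase, the change from B3LYP-D3(BJ)/def2-SVP to ωB97X-D/def2-SVP//B3LYP-D3(BJ)/def2-SVP raises the barrier, counted from the reactant at its lowest located minimum, by 2.8 kcal/mol.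

The step ends in the imide. The path has a reaction energy in electronic energy between the minima at the two ends of the path at ωB97M-V/def2-TZVP//B3LYP-D3(BJ)/def2-SVP in the gas phase that comes to -14.0 kcal/mol. The geometry's own method has a reaction energy in electronic energy between the minima at the two ends of the path at B3LYP-D3(BJ)/def2-SVP in the gas phase that comes to -15.4 kcal/mol. The separated molecules show a reaction energy in electronic energy between the separate, relaxed molecules of the two sides at ωB97M-V/def2-TZVP//B3LYP-D3(BJ)/def2-SVP in the gas phase that comes to -14.6 kcal/mol. The blind forecast of -14.0 kcal/mol for the reaction energy in electronic energy between the separate, relaxed molecules of the two sides at ωB97M-V/def2-TZVP//B3LYP-D3(BJ)/def2-SVP in the gas phase was 0.6 kcal/mol too high, which counts as a hit.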